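I start with the forecaster's opening thought, which is the drawing itself: `Br/[CH:9]=[CH:4]/[CH:8]=[CH2:2].C/[CH:7]=[CH:5]/C=O>>C[C@H:7]1[CH2:2][CH:8]=[CH:4][C@@H:9](Br)[C@@H:5]1C=O`. As drawn, from left to right, this step is a Diels-Alder reaction. Partner A is `[CH2:2]=[CH:8]/[CH:4]=[CH:9]/Br`, which bears C2, C4, C8 and C9, and partner B is `C/[CH:7]=[CH:5]/C=O`, which bears C5 and C7.

I read the labels before anything else. C2 is the bare methylene end of partner A. C9 is the other end, and it bears the bromine. C7 carries the methyl group. C5 carries the formyl group. Two bonds form: C2-C7 and C9-C5. C2-C8, C4-C9 and C7-C5 each drop to a single bond. C8-C4 rises to a double bond. The product ring has six carbons. The bromine and the formyl group stand on neighbouring ring carbons, C9 and C5. That much I can commit to from the drawing.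

Now the forecast, from the structures alone. The forecaster thought the aldehyde group would make partner B the acceptor. The forecaster expected the accepting character to gather on C7. The forecaster expected the donating character to be strongest at C2. The two new bonds would then form unequally. C2-C7 should be short, and C9-C5 should be considerably longer. The forecaster reasoned that the methyl group and the bromine would add to the barrier. The forecaster reasoned that the aldehyde group would keep the pair well matched. The forecaster pictured one new bond at mid-course and the other well short of complete. The transition state should therefore be central.

I leave the expectations there and turn to the calculation. The height of the climb comes up now, and I need one convention for every energy. The setting, unless another is named: electronic energy, ωB97M-V/def2-TZVP//B3LYP-D3(BJ)/def2-SVP, the gas phase, with a barrier measured from the separated molecules. With the saddle point and the minima on both sides kept as optimised at B3LYP-D3(BJ)/def2-SVP, the barrier in electronic energy above the separated molecules in the gas phase comes to 11.7 kcal/mol at B3LYP-D3(BJ)/def2-SVP, 16.1 kcal/mol at B3LYP-D3(BJ)/def2-TZVP, 13.2 kcal/mol at PBE0-D3(BJ)/def2-TZVP, 19.8 kcal/mol at ωB97X-D/def2-TZVP and 18.9 kcal/mol at ωB97M-V/def2-TZVP. The blind forecast of 23.0 kcal/mol for the barrier in electronic energy above the separated molecules at ωB97M-V/def2-TZVP//B3LYP-D3(BJ)/def2-SVP in the gas phase proved 4.1 kcal/mol too high.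

What does the saddle point cost each molecule? I split it into its two partners. The electronic distortion energy of partner A at B3LYP-D3(BJ)/def2-SVP in the gas phase, 18.9 kcal/mol, is larger than that of partner B, 13.5 kcal/mol. The calculation sets beside them an electronic interaction energy of -20.8 kcal/mol between the two distorted partners at the transition state at B3LYP-D3(BJ)/def2-SVP in the gas phase. The whole step comes with a -42.2 kcal/mol reaction energy at ωB97M-V/def2-TZVP//B3LYP-D3(BJ)/def2-SVP in the gas phase, in electronic energy, between the separate, relaxed molecules of the two sides.

Lengths next. I take the methylene end. The optimised structure has a C2-C7 distance of 2.04 Å at the transition state. The forecast of 2.20 Å for C2-C7 proved 0.16 Å too long. Now the bromine end. There the saddle point shows a C9-C5 distance of 2.50 Å. The forecast of 2.55 Å for C9-C5 proved 0.05 Å too long, which counts as a hit. I want a scale for those two lengths. The finished ring has a C2-C7 distance of 1.54 Å at the product end of the path and a C9-C5 distance of 1.53 Å.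

One question remains: how far along is the saddle point? Along the path the bonds change in one stage. I go to the bond orders for the answer. The bond orders are of Wiberg's kind, in the IAO basis and the charges are IAO charges, at B3LYP-D3(BJ)/def2-SVP. The two forming bonds stand at a bond order of 0.47 for C2-C7 at the transition state and a bond order of 0.25 for C9-C5. C2-C7 has made 47% of its change in bond order, and C9-C5 has made 25% of its change in bond order. On average the two forming bonds stand at 36% of their change in bond order. The blind forecast that the transition state would be central does not hold: this is an early transition state.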